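`CC[C:3](=[O:1])[CH:9]=O`

The ring of atoms in which the bonds change at the saddle point has three members, C3, O1 and C9, and the reaction is drawn as `CC[C:3](=[O:1])[CH:9]=O>>CC[C-:3]=[O+:1][CH:9]=O`. The class of this step gathers steps that start from one molecule, drawn from two public data sets and recomputed at one level, in each of which, as here, a carbon-oxygen bond forms and a carbon-carbon bond breaks. Of a structure only the changing bonds, and which of them have an atom in common, decide on membership; 9 non-hydrogen atoms is the largest member's size. The reactant is an open chain of four carbons with two oxygens: an ethyl group, then a ketone carbonyl, then an aldehyde group, with the two carbonyl carbons joined directly to each other. C3 is the ketone carbon. Its three neighbours are the methylene end of the ethyl group, the double-bonded oxygen O1, and C9. C9 is the aldehyde carbon, and beside C3 it carries one hydrogen and its own double-bonded oxygen, which has no number in the drawing. O1 has C3 as its single neighbour, and no atom of the reactant bears a formal charge. One bond forms and one breaks as drawn: O1-C9 forms and C3-C9 breaks, in the same step. The chain of four carbons is cut at its aldehyde end, and the product consists of a three-carbon unit and a one-carbon formyl unit linked through O1. O1 now has two carbon neighbours and bears a formal positive charge. C3 now has the ethyl group and O1 as its two neighbours and bears a formal negative charge. Both barriers count from the minimum at the reactant end of the path, at B3LYP-D3(BJ)/def2-SVP, with geometries and harmonic frequencies of that level, as an ideal gas at 298.15 K and 1 atm; in this class one molecule passes through the saddle point. A free energy of activation holds more than the electronic barrier: the changes in zero-point energy and thermal enthalpy, and the entropy change times minus the temperature. In free energy the barrier of this step reads 61.9 kcal/mol, in electronic energy 62.9 kcal/mol: they differ by the correction, -1.0 kcal/mol. 44 steps of the class are counted: their median correction is -2.0 kcal/mol, and four of five run from -2.9 kcal/mol to -1.0 kcal/mol; this step's correction lies at the upper end of that range. Taking 2.0 kcal/mol off the electronic barrier of each of these steps gave the one in free energy to within 1.0 kcal/mol in at least four cases in five: the margin to keep. Tried on this step: 62.9 kcal/mol with 2.0 kcal/mol taken off comes to 60.9 kcal/mol; the calculation gives 61.9 kcal/mol: 1.0 kcal/mol off, inside the margin.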